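How high is the barrier of this step, and what does "the barrier" mean when one saddle point can be quoted as so many numbers?

Look first at what sits on the reacting atoms in `FC(F)(F)[C:4]([CH:3]=[CH2:5])=[CH2:2].C/[CH:9]=[CH:8]/C=O>>C[C@@H:9]1[CH2:2][C:4](C(F)(F)F)=[CH:3][CH2:5][C@H:8]1C=O`. A trifluoromethyl group sits on C4, which is double-bonded to C2 and singly bonded to C3. On the other partner a formyl group sits on C8 and a methyl group sits on C9. The bonds C5-C8 and C2-C9 form, C3-C4 rises to a double bond, and C5-C3, C4-C2 and C8-C9 each drop to a single bond. The reacting atoms form a ring of six atoms at the transition state, which is exo, with the formyl group s-cis to the C8-C9 double bond.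

The step drawn here, read from left to right, is a Diels-Alder reaction.

The forecaster reasoned that the trifluoromethyl group would drain the diene and widen the frontier orbital gap. It expected the methyl group on C9 to lower the reactivity of the dienophile. The forecaster concluded that the barrier would lie somewhat above that of a plain butadiene-acrolein reaction. The forecaster reasoned that turning two pi bonds into two sigma bonds would be strongly exothermic. It expected substitution on both partners to trim that somewhat.

Now to the numbers, with the convention named at the start. The setting, unless another is named: electronic energy, ωB97M-V/def2-TZVP//B3LYP-D3(BJ)/def2-SVP, the gas phase, with a barrier measured from the separated molecules. The calculation arrives at a barrier that comes to 17.5 kcal/mol in electronic energy above the separated molecules at ωB97M-V/def2-TZVP//B3LYP-D3(BJ)/def2-SVP in the gas phase. The blind forecast of 23.0 kcal/mol for the barrier in electronic energy above the separated molecules at ωB97M-V/def2-TZVP//B3LYP-D3(BJ)/def2-SVP in the gas phase was 5.5 kcal/mol too high.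

Next, go through the kinds of energy for the same saddle point. Zero-point energy brings in a barrier that comes to 19.4 kcal/mol in electronic energy with zero-point energy above the separated molecules at ωB97M-V/def2-TZVP//B3LYP-D3(BJ)/def2-SVP in the gas phase. Enthalpy comes with a barrier that comes to 18.5 kcal/mol in enthalpy above the separated molecules at ωB97M-V/def2-TZVP//B3LYP-D3(BJ)/def2-SVP in the gas phase. The step then shows a barrier that comes to 32.7 kcal/mol in free energy (harmonic, 1 atm) above the separated molecules at ωB97M-V/def2-TZVP//B3LYP-D3(BJ)/def2-SVP in the gas phase.

The treatment of low modes after Grimme places each vibration's entropy between that of a harmonic oscillator and that of a free rotor, closer to the rotor the softer the vibration, while zero-point energy and enthalpy stay harmonic. That treatment yields a barrier that comes to 33.3 kcal/mol in free energy (low modes after Grimme, 1 atm) above the separated molecules at ωB97M-V/def2-TZVP//B3LYP-D3(BJ)/def2-SVP in the gas phase. With the standard state changed, the saddle point stands at a barrier that comes to 30.8 kcal/mol in free energy (harmonic, 1 M) above the separated molecules at ωB97M-V/def2-TZVP//B3LYP-D3(BJ)/def2-SVP in the gas phase and a barrier that comes to 31.4 kcal/mol in free energy (low modes after Grimme, 1 M) above the separated molecules at ωB97M-V/def2-TZVP//B3LYP-D3(BJ)/def2-SVP in the gas phase.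

Now return to electronic energy and vary the level of theory. Keeping the structures of the saddle point and of the minima on both sides as B3LYP-D3(BJ)/def2-SVP gave them, the barrier in electronic energy above the separated molecules in the gas phase is 10.0 kcal/mol at B3LYP-D3(BJ)/def2-SVP, 20.0 kcal/mol at B3LYP/6-31G(d), 12.3 kcal/mol at M06-2X/6-31G(d), 13.6 kcal/mol at ωB97X-D/def2-SVP and 17.5 kcal/mol at ωB97M-V/def2-TZVP. Each of these can also be read as a shift from the geometry's own level. First, with B3LYP-D3(BJ)/def2-SVP as the reference, B3LYP/6-31G(d)//B3LYP-D3(BJ)/def2-SVP gives a barrier, counted from the separated molecules, that is 10.0 kcal/mol higher, in electronic energy in the gas phase. Then, with B3LYP-D3(BJ)/def2-SVP as the reference, M06-2X/6-31G(d)//B3LYP-D3(BJ)/def2-SVP gives a barrier, counted from the separated molecules, that is 2.3 kcal/mol higher, in electronic energy in the gas phase. Lastly, with B3LYP-D3(BJ)/def2-SVP as the reference, ωB97X-D/def2-SVP//B3LYP-D3(BJ)/def2-SVP gives a barrier, counted from the separated molecules, that is 3.6 kcal/mol higher, in electronic energy in the gas phase.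

Solvent comes last among the settings. The barrier, counted from the separated molecules, rises by 1.7 kcal/mol on the way from the gas phase into a conductor-like polarizable continuum model of acetonitrile, at B3LYP-D3(BJ)/def2-SVP, in electronic energy, and the barrier, counted from the separated molecules, rises by 1.2 kcal/mol on the way from the gas phase into the SMD (solvation model based on density) continuum model of acetonitrile, at B3LYP-D3(BJ)/def2-SVP, in electronic energy. The barrier, counted from the separated molecules, moves by 0.9 kcal/mol on the way from the gas phase into a conductor-like polarizable continuum model of toluene, at B3LYP-D3(BJ)/def2-SVP, in electronic energy: the two values count as about the same.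

Where does the step lead? The step comes to a reaction energy of -45.3 kcal/mol in electronic energy between the separate, relaxed molecules of the two sides at ωB97M-V/def2-TZVP//B3LYP-D3(BJ)/def2-SVP in the gas phase. The blind forecast of -36.0 kcal/mol for the reaction energy in electronic energy between the separate, relaxed molecules of the two sides at ωB97M-V/def2-TZVP//B3LYP-D3(BJ)/def2-SVP in the gas phase was 9.3 kcal/mol too high. The path shows a reaction energy of -38.5 kcal/mol in electronic energy between the minima at the two ends of the path at ωB97M-V/def2-TZVP//B3LYP-D3(BJ)/def2-SVP in the gas phase. It also carries a reaction energy of -35.2 kcal/mol in electronic energy between the minima at the two ends of the path at B3LYP-D3(BJ)/def2-SVP in the gas phase.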